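A: Take this step as drawn: `Fc1cc(F)cc(-c2ccc[c:9]([N:2]=[N+:3]=[N-:1])[n:6]2)c1>>Fc1cc(F)cc(-c2ccc[c:9]3[n:2][n:3][n:1][n:6]23)c1`. At a glance the forecaster thought that the azide on C9 should fold back onto the ring nitrogen and that N1 should bond to N6.

B: The step drawn here, read from left to right, is an azide-tetrazole ring closure. What stands around the reacting atoms?

A: C9 carries the azide through N2, and N6 is its neighbour in the pyridine ring. The other carbon next to N6 bears an aryl group with two fluorine atoms in its meta positions. The product holds a five-membered ring fused to the six-membered ring.

B: What did the forecaster make of the height of the barrier?

A: It reasoned that three costs would build it. The azide would have to turn N1 toward N6, and the forecaster assumed that the more extended conformer would be the lower minimum.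

B: And the fluorine atoms?

A: The forecaster argued that they would withdraw electron density from N6 by induction. Its lone pair should then be less available for attack, and the barrier should stand somewhat above that of an unsubstituted pyridine. Bending the azide out of linearity should be the main intrinsic cost. The forecaster concluded that these costs would add up to one firm figure for the barrier.

B: And the geometry of the saddle point?

A: The forecaster reasoned that N6-N1 should lie at a distance typical of forming nitrogen-nitrogen bonds in such cyclizations. That distance was thought to lie roughly midway between the reactant and the tetrazole. The forecaster assumed that the gain from the new ring would be only partly developed there. It concluded that the transition state would be central.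

B: Now the calculation. What kind of point does it locate?

A: The saddle point has a single imaginary frequency of 292i cm-1. Along the path the bonds change in one stage.

B: How close are N6 and N1 there?

A: The optimised structure has N6-N1 at 1.96 Å at the transition state. The forecast of 2.00 Å for N6-N1 came out 0.04 Å too long, which counts as a hit.

B: And in the finished ring?

A: The tetrazole has N6-N1 at 1.36 Å at the product end of the path.

B: How far have the bonds come at the saddle point?

A: The charges are IAO charges and the bond orders are of Wiberg's kind, in the IAO basis, at B3LYP-D3(BJ)/def2-SVP. The computed structure carries N6-N1 with a bond order of 0.48 at the transition state, C9-N2 with a bond order of 1.19 and N3-N1 with a bond order of 2.06. N6-N1 has made 39% of its change in bond order. The blind forecast that the transition state would be central does not hold: the saddle point is early.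

B: What about the charges on the two atoms joined by the new bond?

A: On the ring nitrogen the calculation assigns a charge of -0.33 e on N6 at the reactant end of the path and a charge of -0.18 e on N6 at the transition state. On the azide end it assigns a charge of -0.13 e on N1 at the reactant end of the path and a charge of -0.09 e on N1 at the transition state.

B: Then the energies. How do the two ends of the step compare?

A: Energies are given in electronic energy at PBE0-D3(BJ)/def2-TZVP//B3LYP-D3(BJ)/def2-SVP in the gas phase, unless something else is named, and a barrier is counted from the reactant at its lowest located minimum. The step has a reaction energy of -1.7 kcal/mol in electronic energy between the separate, relaxed molecules of the two sides at PBE0-D3(BJ)/def2-TZVP//B3LYP-D3(BJ)/def2-SVP in the gas phase.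

B: Does a surrounding continuum move the climb?

A: Going from the gas phase to a conductor-like polarizable continuum model of acetonitrile at B3LYP-D3(BJ)/def2-SVP, in electronic energy, lowers the barrier, counted from the reactant at its lowest located minimum, by 1.3 kcal/mol. With the other model of that solvent, going from the gas phase to the SMD (solvation model based on density) continuum model of acetonitrile at B3LYP-D3(BJ)/def2-SVP, in electronic energy, lowers the barrier, counted from the reactant at its lowest located minimum, by 2.1 kcal/mol.

B: And the toluene models?

A: Going from the gas phase to a conductor-like polarizable continuum model of toluene at B3LYP-D3(BJ)/def2-SVP, in electronic energy, moves the barrier, counted from the reactant at its lowest located minimum, by 0.7 kcal/mol, which counts as about the same. With the other one, going from the gas phase to the SMD (solvation model based on density) continuum model of toluene at B3LYP-D3(BJ)/def2-SVP, in electronic energy, lowers the barrier, counted from the reactant at its lowest located minimum, by 1.2 kcal/mol.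

B: That leaves the barrier itself. How high is it across the functionals and basis sets?

A: Keeping the structures of the saddle point and of the minima on both sides as B3LYP-D3(BJ)/def2-SVP gave them, the barrier in electronic energy above the reactant at its lowest located minimum in the gas phase is 21.2 kcal/mol at B3LYP-D3(BJ)/def2-SVP, 18.0 kcal/mol at B3LYP-D3(BJ)/6-31G(d), 22.5 kcal/mol at M06-2X/6-311+G(d,p), 21.2 kcal/mol at ωB97X-D/6-311+G(d,p) and 20.1 kcal/mol at PBE0-D3(BJ)/def2-TZVP. The blind forecast of 24.0 kcal/mol for the barrier in electronic energy above the reactant at its lowest located minimum at PBE0-D3(BJ)/def2-TZVP//B3LYP-D3(BJ)/def2-SVP in the gas phase came out 3.9 kcal/mol too high.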